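What did the forecaster think on first seeing `CCC[C:9](=[CH2:11])/[CH:1]=[CH:3]\[CH:2]=[CH:5]/[CH3:7]>>CCC/[C:9]([CH3:11])=[CH:1]/[CH:3]=[CH:2]\[CH:5]=[CH2:7]`? The forecaster thought of one hydrogen travelling the whole length of a conjugated chain.

I read the same drawing for myself. The chain has seven carbons, in the order C11, C9, C1, C3, C2, C5, C7. The reactant has three double bonds in that chain. H7 sits on C7, the methyl end. C11 is the methylene end. The propyl group sits on C9 and stays there.

As drawn, from left to right, this step is a [1,7]-sigmatropic hydrogen shift.

I fix what must change. H7-C7 breaks. H7-C11 forms. C7-C5, C2-C3 and C1-C9 each rise to a double bond. C5-C2, C3-C1 and C9-C11 each drop to a single bond. That is the whole drawn change, and I commit to it.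

Now the forecaster's reasoning, taken one step at a time. The forecaster judged the two sides to be close in energy. It reasoned that a trisubstituted double bond at C9 and C1 would offset the loss at the other end. It concluded that the transition state would be central. H7 should then be shared about equally between C7 and C11. The forecaster expected the forming bond to be very slightly longer than the breaking one. Both should be stretched well beyond a normal carbon-hydrogen bond.

On the barrier, the forecaster pictured the chain coiling into a helix. That coil would bring C7 and C11 over each other. It argued that the cis arrangement in the reactant would permit the coil easily. The forecaster judged the shift to be moderately easy. It guessed a single figure for the barrier.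

I leave the forecast there and go to the calculation. The saddle point it finds has a single imaginary frequency of 1484i cm-1.

I take the bond being lost. It starts from H7-C7 at 1.11 Å at the reactant end of the path, and the optimised structure then has H7-C7 at 1.37 Å at the transition state. The forecast of 1.43 Å for H7-C7 came out 0.06 Å too long, which counts as a hit.

Now the receiving side. I look at the product end, with H7-C11 at 1.11 Å at the product end of the path, and then at the saddle point, with H7-C11 at 1.37 Å at the transition state. The forecast of 1.46 Å for H7-C11 came out 0.09 Å too long, which counts as a hit.

Next question: how far has each bond come? I need the definitions here: the charges are IAO charges and the bond orders are of Wiberg's kind, in the IAO basis, at B3LYP-D3(BJ)/def2-SVP. The two bonds to hydrogen show an H7-C11 bond order of 0.45 at the transition state and an H7-C7 bond order of 0.46. In the chain, the bonds on their way to double show a C7-C5 bond order of 1.36, a C2-C3 bond order of 1.41 and a C1-C9 bond order of 1.40. The bonds on their way to single show a C5-C2 bond order of 1.46, a C3-C1 bond order of 1.43 and a C9-C11 bond order of 1.35.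

I turn those into progress. H7-C11 has covered 48% of the way to its product bond order. H7-C7 has covered 52% of the way to its product bond order. On average the two forming and breaking bonds stand at 50% of their change in bond order.

That settles the look of the saddle point. The blind forecast that the transition state would be central holds: the transition state is central. At the transition state, H7-C7 and H7-C11 are about equally far along. Along the path the bonds change in one stage. H7-C11 makes up 50% of the stretching of the two forming and breaking bonds in the imaginary mode, and H7-C7 makes up 50% of the stretching of the two forming and breaking bonds in the imaginary mode.

I check the migrating atom too. The charges give H7 with a charge of 0.14 e at the reactant end of the path and then H7 with a charge of 0.16 e at the transition state.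

Energies remain. I state the convention once: what follows is electronic energy at ωB97M-V/def2-TZVP on geometries from B3LYP-D3(BJ)/def2-SVP in the gas phase wherever nothing else is named, with each barrier counted from the reactant at its lowest located minimum. The overall step comes with a reaction energy in electronic energy between the separate, relaxed molecules of the two sides at ωB97M-V/def2-TZVP//B3LYP-D3(BJ)/def2-SVP in the gas phase that comes to -3.8 kcal/mol.

One question is left: how high is the climb? The calculation gives a barrier in electronic energy above the reactant at its lowest located minimum at ωB97M-V/def2-TZVP//B3LYP-D3(BJ)/def2-SVP in the gas phase that comes to 25.4 kcal/mol. The blind forecast of 24.0 kcal/mol for the barrier in electronic energy above the reactant at its lowest located minimum at ωB97M-V/def2-TZVP//B3LYP-D3(BJ)/def2-SVP in the gas phase came out 1.4 kcal/mol too low, which counts as a hit.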